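`C[C:8]([CH3:3])=[CH:2]/[C:7](C)=[N:6]/c1cccc(Cl)c1`

Question: for the step below, what barrier does each level of theory give on the same optimised structures, and how far do the numbers differ from level to level?

Start with the drawing. N6 carries the meta-chlorophenyl ring and is double-bonded to C7, which bears a methyl group. C7 is joined to C2, a carbon with one hydrogen, and C2 is double-bonded to C8. C8 bears two methyl groups; one of them is C3, and H3 is one of its hydrogens. The reaction as drawn is `C[C:8]([CH3:3])=[CH:2]/[C:7](C)=[N:6]/c1cccc(Cl)c1>>C[C:8](=[CH2:3])/[CH:2]=[C:7](/C)[NH:6]c1cccc(Cl)c1`.

As drawn, from left to right, this step is a [1,5] sigmatropic shift of hydrogen from a methyl group, cis to the imine carbon and facing the lone pair of nitrogen, to the nitrogen of a 1-azadiene, giving a dienamine.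

Reading the two sides against each other, H3-C3 breaks and H3-N6 forms. C3-C8 rises to a double bond, C8-C2 drops to a single bond, C2-C7 rises to a double bond and C7-N6 drops to a single bond. The saddle point and the minima on both sides were optimised at B3LYP-D3(BJ)/def2-SVP, and every other level is a single point on those structures.

Three questions are open. How high is the barrier at the level of the geometry? What does each single point give? How far does each one stand from that figure?

Energies are given in electronic energy at B3LYP-D3(BJ)/def2-SVP in the gas phase and a barrier is counted from the reactant at its lowest located minimum, unless something else is named. The calculation starts this step from a barrier of 24.8 kcal/mol at B3LYP-D3(BJ)/def2-SVP in the gas phase, in electronic energy, above the reactant at its lowest located minimum. The first single point delivers a barrier of 22.9 kcal/mol at PBE0-D3(BJ)/def2-SVP//B3LYP-D3(BJ)/def2-SVP in the gas phase, in electronic energy, above the reactant at its lowest located minimum. The second single point delivers a barrier of 28.3 kcal/mol at M06-2X/def2-TZVP//B3LYP-D3(BJ)/def2-SVP in the gas phase, in electronic energy, above the reactant at its lowest located minimum. The third single point delivers a barrier of 28.2 kcal/mol at ωB97X-D/6-311+G(d,p)//B3LYP-D3(BJ)/def2-SVP in the gas phase, in electronic energy, above the reactant at its lowest located minimum.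

Now the two ends of the step. Reactant and product are separated by a 3.6 kcal/mol reaction energy at B3LYP-D3(BJ)/def2-SVP in the gas phase, in electronic energy, between the reactant and the product, each at its lowest located minimum. The first single point delivers a 3.2 kcal/mol reaction energy at PBE0-D3(BJ)/def2-SVP//B3LYP-D3(BJ)/def2-SVP in the gas phase, in electronic energy, between the reactant and the product, each at its lowest located minimum. The second delivers a 3.6 kcal/mol reaction energy at M06-2X/def2-TZVP//B3LYP-D3(BJ)/def2-SVP in the gas phase, in electronic energy, between the reactant and the product, each at its lowest located minimum. The third delivers a 5.2 kcal/mol reaction energy at ωB97X-D/6-311+G(d,p)//B3LYP-D3(BJ)/def2-SVP in the gas phase, in electronic energy, between the reactant and the product, each at its lowest located minimum.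

How far, then, does each single point stand from the level of the geometry? For the first of them, in electronic energy in the gas phase, the change from B3LYP-D3(BJ)/def2-SVP to PBE0-D3(BJ)/def2-SVP//B3LYP-D3(BJ)/def2-SVP lowers the barrier, counted from the reactant at its lowest located minimum, by 1.9 kcal/mol. For the second, in electronic energy in the gas phase, the change from B3LYP-D3(BJ)/def2-SVP to M06-2X/def2-TZVP//B3LYP-D3(BJ)/def2-SVP raises the barrier, counted from the reactant at its lowest located minimum, by 3.5 kcal/mol. For the third, in electronic energy in the gas phase, the change from B3LYP-D3(BJ)/def2-SVP to ωB97X-D/6-311+G(d,p)//B3LYP-D3(BJ)/def2-SVP raises the barrier, counted from the reactant at its lowest located minimum, by 3.4 kcal/mol.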